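`C[C:7](C)=[S+:1][O-:9].CCC[C:6]#[C:3]C`

Which bonds have to be made and broken in this step, and what barrier comes with it?

Two bonds have to be made, C7-C3 and O9-C6, in `C[C:7](C)=[S+:1][O-:9].CCC[C:6]#[C:3]C>>CCC[C:6]1=[C:3](C)[C:7](C)(C)[S:1][O:9]1`. The step drawn here, read from left to right, is a 1,3-dipolar cycloaddition of a sulfine (a thiocarbonyl oxide) to an alkyne.

The sulfine `C[C:7](C)=[S+:1][O-:9]` is a chain of three atoms: C7 carries two methyl groups and a double bond to S1, S1 bears a formal positive charge, and O9, singly bonded to S1, bears a formal negative charge. The alkyne `C[C:3]#[C:6]CCC` is unsymmetrical: C3 carries a methyl group, C6 carries a propyl chain, and the triple bond joins these two carbons. No bond has to break outright. C7-S1 drops to a single bond, and C3-C6 is a double bond in the product. That product, `CCC[C:6]1=[C:3](C)[C:7](C)(C)[S:1][O:9]1`, holds a new five-membered ring of C3, C6, O9, S1 and C7. C6 now bears O9 beside its propyl chain, C3 bears C7 beside its methyl group, and S1 and O9 carry no formal charge.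

On geometries from B3LYP-D3(BJ)/def2-SVP throughout: electronic energies in the gas phase, with barriers from the complex of the two partners. This step's barrier reads 23.6 kcal/mol at B3LYP-D3(BJ)/def2-SVP and 29.0 kcal/mol at B3LYP-D3(BJ)/def2-TZVP, a move by +5.4 kcal/mol. Eight of ten of the 50 steps of its class computed alike show a move between +3.8 kcal/mol and +5.7 kcal/mol, with a median of +4.8 kcal/mol: this step lies inside that span. For a next step of this class computed alike, add the class's median to its barrier at B3LYP-D3(BJ)/def2-SVP and allow 1.0 kcal/mol either way for the barrier at B3LYP-D3(BJ)/def2-TZVP: of the steps counted, eight of ten or more bear that out. If nothing is added, this step's barrier at B3LYP-D3(BJ)/def2-SVP is 5.4 kcal/mol off the one at B3LYP-D3(BJ)/def2-TZVP; once the median is added the distance is 0.6 kcal/mol (the sum: 28.4 kcal/mol): within the allowance. This step is one of the 50 steps counted.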